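`C[C:7]1=[CH:3]C[N:2]([C:1](N)=O)[NH:8]1`

At the saddle point of this rearrangement, C1, N2, C3 and one further ring atom, the spectator methylene carbon, close up into a ring of four atoms. The starting material is `C[C:7]1=[CH:3]C[N:2]([C:1](N)=O)[NH:8]1`, a five-membered ring in which N2 bears the carboxamide carbon C1 and is bonded to N8, the nitrogen that keeps its hydrogen. C7 carries the methyl group and is drawn with a double bond to C3. In the product `C[C:7]1=[NH+:8][N-:2]C[C@H:3]1[C:1](N)=O` the carboxamide group has moved across the ring. N2-C1 breaks. C1-C3 forms. C7-C3 drops to a single bond, and N8-C7 rises to a double bond. As drawn, N8 ends with a positive formal charge and N2 with a negative one, and C3 becomes a stereocentre.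

All of this happens in the same step, so there is one saddle point to ask about. Its geometry, and those of the minima on both sides, come from B3LYP-D3(BJ)/def2-SVP. How high is the climb there? What do the other levels make of it on those same geometries? And what does the product cost against the starting material?

A word on conventions: barriers are counted from the minimum at the reactant end of the path; unless something else is named they are given in electronic energy, in the gas phase, at B3LYP-D3(BJ)/def2-SVP.

For the carboxamide shift, with the saddle point and the minima on both sides kept as optimised at B3LYP-D3(BJ)/def2-SVP, the barrier in electronic energy above the minimum at the reactant end of the path in the gas phase comes to 54.1 kcal/mol at B3LYP-D3(BJ)/def2-SVP, 57.8 kcal/mol at M06-2X/def2-TZVP and 56.8 kcal/mol at ωB97M-V/def2-TZVP.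

Now the two ends of the path. The calculation gives a 20.1 kcal/mol reaction energy in electronic energy between the minima at the two ends of the path at B3LYP-D3(BJ)/def2-SVP in the gas phase. Next comes a 23.2 kcal/mol reaction energy in electronic energy between the minima at the two ends of the path at M06-2X/def2-TZVP//B3LYP-D3(BJ)/def2-SVP in the gas phase. The third value is a 23.0 kcal/mol reaction energy in electronic energy between the minima at the two ends of the path at ωB97M-V/def2-TZVP//B3LYP-D3(BJ)/def2-SVP in the gas phase.

What remains is how the barrier moves away from the value at the geometry's own level. In the calculation, set against B3LYP-D3(BJ)/def2-SVP, M06-2X/def2-TZVP//B3LYP-D3(BJ)/def2-SVP raises the barrier, counted from the minimum at the reactant end of the path, by 3.7 kcal/mol, both in electronic energy in the gas phase. Likewise, set against B3LYP-D3(BJ)/def2-SVP, ωB97M-V/def2-TZVP//B3LYP-D3(BJ)/def2-SVP raises the barrier, counted from the minimum at the reactant end of the path, by 2.7 kcal/mol, both in electronic energy in the gas phase.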